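`C[C:6]([CH3:7])=[C:8](C)[CH-:5][N+:9]#[C:3]c1ccc(C#N)cc1`

C3, the nitrile carbon, carries a phenyl ring with a cyano group in the para position, and its other neighbour is N9. Next to N9 stands C5, which bears one hydrogen. In the reactant, C5 holds the formal negative charge and N9 the formal positive charge. C5 is joined to C8, which carries a methyl group and a double bond to C6. C6 carries two methyl groups, and C7 is the carbon of one of them. The reaction as drawn is `C[C:6]([CH3:7])=[C:8](C)[CH-:5][N+:9]#[C:3]c1ccc(C#N)cc1>>C[C:6](=[CH2:7])/[C:8](C)=[CH:5]\[N:9]=[CH:3]\c1ccc(C#N)cc1`.

Which bonds must change? H7-C7 breaks and H7-C3 forms. C7-C6 rises to a double bond, C6-C8 drops to a single bond, C8-C5 rises to a double bond, and N9-C3 drops from a triple to a double bond. The product carries no formal charges.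

The step drawn here, read from left to right, is a [1,6] shift of hydrogen from a methyl group, cis to the dipole on the far carbon of the vinyl group, to the nitrile carbon of a C-vinyl nitrile ylide, giving a 2-azatriene.

How high is the barrier for this transfer of H7, and where does the step end in energy? The saddle point and the minima on both sides were optimised at B3LYP-D3(BJ)/def2-SVP, and every other level named below is a single point on those structures. Energies are given in electronic energy at B3LYP-D3(BJ)/def2-SVP in the gas phase and a barrier is counted from the reactant at its lowest located minimum, unless something else is named. The transfer of H7 meets a barrier of 11.4 kcal/mol at B3LYP-D3(BJ)/def2-SVP in the gas phase, in electronic energy, above the reactant at its lowest located minimum. Between the two ends of the step, the calculation finds a reaction energy of -25.9 kcal/mol at B3LYP-D3(BJ)/def2-SVP in the gas phase, in electronic energy, between the reactant and the product, each at its lowest located minimum.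

What does a single point at M06-2X/def2-TZVP give for the same saddle point? There the transfer of H7 meets a barrier of 15.2 kcal/mol at M06-2X/def2-TZVP//B3LYP-D3(BJ)/def2-SVP in the gas phase, in electronic energy, above the reactant at its lowest located minimum. In electronic energy in the gas phase, the change from B3LYP-D3(BJ)/def2-SVP to M06-2X/def2-TZVP//B3LYP-D3(BJ)/def2-SVP raises the barrier, counted from the reactant at its lowest located minimum, by 3.8 kcal/mol. The two ends of the step stand at a reaction energy of -28.2 kcal/mol at M06-2X/def2-TZVP//B3LYP-D3(BJ)/def2-SVP in the gas phase, in electronic energy, between the reactant and the product, each at its lowest located minimum.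

That leaves ωB97X-D/6-311+G(d,p): what does this level give on those structures? The saddle point of the transfer carries a barrier of 12.4 kcal/mol at ωB97X-D/6-311+G(d,p)//B3LYP-D3(BJ)/def2-SVP in the gas phase, in electronic energy, above the reactant at its lowest located minimum. For the two ends of the step, the single points yield a reaction energy of -28.0 kcal/mol at ωB97X-D/6-311+G(d,p)//B3LYP-D3(BJ)/def2-SVP in the gas phase, in electronic energy, between the reactant and the product, each at its lowest located minimum.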